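Read from its structures, `[CH:5]#[N+:9][CH2-:8].CC(=O)N(C)[C:6](C)=[CH2:2]>>CC(=O)N(C)[C@@:6]1(C)[CH2:8][N:9]=[CH:5][CH2:2]1` carries hydrogens alone on three of its four reacting carbons and its substituents on the fourth. The step drawn here, read from left to right, is a 1,3-dipolar cycloaddition of a nitrile ylide to an alkene. The nitrile ylide `[CH:5]#[N+:9][CH2-:8]` is a chain of three atoms: C5, N9 and C8. C5 is a terminal carbon that bears one hydrogen and is triply bonded to N9. N9 stands between the two carbons and carries the formal positive charge. C8 is a methylene end with two hydrogens, and it carries the formal negative charge. The alkene `CC(=O)N(C)[C:6](C)=[CH2:2]` has its double bond between C2 and C6. C2 is an unsubstituted methylene end. C6 bears a methyl group and a nitrogen atom and has no hydrogen. That nitrogen carries a methyl group and an acetyl group of its own, and it stands next to the reacting atoms as a neighbour of C6. Two bonds form: C5-C2 joins the hydrogen-bearing end of the ylide to the methylene end of the alkene, and C8-C6 joins the methylene end of the ylide to the substituted carbon of the alkene. C2-C6 drops to a single bond. The product `CC(=O)N(C)[C@@:6]1(C)[CH2:8][N:9]=[CH:5][CH2:2]1` holds a new five-membered ring of C6, C8, N9, C5 and C2, with a carbon-nitrogen double bond in it. C6 is a ring carbon drawn with one defined configuration, and it bears the methyl group and the amide nitrogen. Gas phase, electronic energies, barriers from the separated molecules; the geometries come from B3LYP-D3(BJ)/def2-SVP. +0.2 kcal/mol: by so much this step's barrier moves from M06-2X/def2-TZVP, 10.8 kcal/mol, to ωB97M-V/def2-TZVP, 11.0 kcal/mol. In its class, 102 steps computed alike, the same change comes to -0.2 kcal/mol in the median and to between -0.5 kcal/mol and +0.1 kcal/mol in eight of ten: this step lies over the upper end of that span. A small median move, -0.2 kcal/mol: on a next step of this class computed alike allow for 0.3 kcal/mol around the barrier at M06-2X/def2-TZVP with the median added: so near the sum came to the barrier at ωB97M-V/def2-TZVP in eight of ten or more of these steps. For this step the sum is 10.6 kcal/mol and the barrier at ωB97M-V/def2-TZVP 11.0 kcal/mol: 0.4 kcal/mol apart, outside the allowance.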